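In `C[C-:2](C)[N+:4]([C:1](=O)O)=[CH2:3]>>C[C:2](C)([C:1](=O)O)[N:4]=[CH2:3]`, C2-C1 forms. In the same step, C1-N4 breaks. In this step a carbon-carbon bond forms and a carbon-nitrogen bond breaks; the steps of its class, steps that start from one molecule, taken from a public data set and computed anew, all share this pattern of bonds between the same elements. The class takes in which changing bonds share an atom and leaves out all else in a structure; in size the members go up to 10 non-hydrogen atoms. The reactant `[CH2:3]=[N+:4]([C:1](=O)O)[C-:2](C)C` is an azomethine ylide, neutral overall, with two formal charges on neighbouring atoms: the negative charge stands on C2 and the positive charge on N4. C2 bears two methyl groups and is joined to N4 by a single bond. N4 has three carbon neighbours: C2, the carboxyl carbon C1, held by a single bond, and the methylene carbon C3, held by a double bond. C1 carries a carbonyl oxygen and a hydroxyl oxygen, and C3 carries two hydrogens. C1 and C2 are both neighbours of N4, and the reactant has no bond between them. At the saddle point, three of the four labelled atoms, C1, C2 and N4, form a ring, and C3 lies outside it. The product `[CH2:3]=[N:4][C:2](C)(C)[C:1](=O)O` is an imine with C2-C1 as its new bond: C2 is now a quaternary carbon bearing two methyl groups, the carboxyl group and N4, and N4, now uncharged, is joined only to C2 and C3. The two barriers are taken from the minimum at the reactant end of the path; one level serves throughout, B3LYP-D3(BJ)/def2-SVP in the gas phase, for geometries and harmonic frequencies too; in this class one molecule passes through the saddle point. Zero-point energy is what a molecule's vibrations keep at absolute zero; a barrier takes in its change from starting point to saddle point. A correction of -0.7 kcal/mol leads from this step's barrier of 21.3 kcal/mol in electronic energy to 20.6 kcal/mol with zero-point energy. 135 steps counted for the class: a median correction of -1.7 kcal/mol, four in five between -2.8 kcal/mol and -1.0 kcal/mol; this step's correction lies over that range. Taking 1.7 kcal/mol off the electronic barrier of each of these steps gave the one with zero-point energy to within 1.1 kcal/mol in at least four cases in five: the margin to keep. For this step the median correction gives 19.6 kcal/mol, the computed barrier 20.6 kcal/mol: a gap of 1.0 kcal/mol, inside the margin; the margin is the longer of that range's two sides from the median, so a step beyond the end nearer the median can still lie inside it.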